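Student: How high is the barrier for this step, and how much does that number differ from one level of theory to another?

Tutor: The bonds to be made and broken can be read from the drawn reaction, `COC(=O)[c:5]1o[cH:8][cH:3][cH:6]1.COCC[CH:1]=[O:9]>>COCC[C@H:1]1[C@:5]2(C(=O)OC)O[C@@H:8]([CH:3]=[CH:6]2)[O:9]1`. Two bonds form, C5-C1 and C8-O9, and no bond is marked as breaking outright. C1-O9 drops to a single bond. C5-C6 and C3-C8 each drop to a single bond, while C6-C3 rises to a double bond. As drawn, from left to right, this step is a hetero-Diels-Alder reaction of a diene with a heterodienophile.

The saddle point and the minima on both sides were optimised at B3LYP-D3(BJ)/def2-SVP, and every other level here is a single point on those geometries. At the saddle point the reacting atoms form a ring of six atoms, and the transition state is endo. How high does that saddle point lie? And how far does the number differ across levels on the same geometries?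

Unless something else is named, an energy here is an electronic energy at B3LYP-D3(BJ)/def2-SVP in the gas phase and a barrier is counted from the separated molecules. For the saddle point, the calculation finds a barrier that comes to 25.2 kcal/mol in electronic energy above the separated molecules at B3LYP-D3(BJ)/def2-SVP in the gas phase. Now take the single points, one functional after another. The first of them carries a barrier that comes to 33.4 kcal/mol in electronic energy above the separated molecules at B3LYP/6-31G(d)//B3LYP-D3(BJ)/def2-SVP in the gas phase. Beside it stands a barrier that comes to 24.2 kcal/mol in electronic energy above the separated molecules at B3LYP-D3(BJ)/6-31G(d)//B3LYP-D3(BJ)/def2-SVP in the gas phase. The next functional brings a barrier that comes to 21.3 kcal/mol in electronic energy above the separated molecules at PBE0-D3(BJ)/def2-SVP//B3LYP-D3(BJ)/def2-SVP in the gas phase. With another basis set, the same saddle point carries a barrier that comes to 27.3 kcal/mol in electronic energy above the separated molecules at M06-2X/def2-TZVP//B3LYP-D3(BJ)/def2-SVP in the gas phase. The final single point brings a barrier that comes to 25.8 kcal/mol in electronic energy above the separated molecules at ωB97M-V/def2-TZVP//B3LYP-D3(BJ)/def2-SVP in the gas phase.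

What about the two ends of the step? Between reactants and product, the calculation has a reaction energy that comes to 7.3 kcal/mol in electronic energy between the separate, relaxed molecules of the two sides at B3LYP-D3(BJ)/def2-SVP in the gas phase. The first two single points carry a reaction energy that comes to 17.7 kcal/mol in electronic energy between the separate, relaxed molecules of the two sides at B3LYP/6-31G(d)//B3LYP-D3(BJ)/def2-SVP in the gas phase and a reaction energy that comes to 6.3 kcal/mol in electronic energy between the separate, relaxed molecules of the two sides at B3LYP-D3(BJ)/6-31G(d)//B3LYP-D3(BJ)/def2-SVP in the gas phase. The next one brings a reaction energy that comes to 0.5 kcal/mol in electronic energy between the separate, relaxed molecules of the two sides at PBE0-D3(BJ)/def2-SVP//B3LYP-D3(BJ)/def2-SVP in the gas phase. The remaining two carry a reaction energy that comes to 5.6 kcal/mol in electronic energy between the separate, relaxed molecules of the two sides at M06-2X/def2-TZVP//B3LYP-D3(BJ)/def2-SVP in the gas phase and a reaction energy that comes to 3.3 kcal/mol in electronic energy between the separate, relaxed molecules of the two sides at ωB97M-V/def2-TZVP//B3LYP-D3(BJ)/def2-SVP in the gas phase.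

Now set each barrier against the geometry's own level, in the same order as before. To begin, going from B3LYP-D3(BJ)/def2-SVP to B3LYP/6-31G(d)//B3LYP-D3(BJ)/def2-SVP, in electronic energy in the gas phase, raises the barrier, counted from the separated molecules, by 8.2 kcal/mol. For the second single point, going from B3LYP-D3(BJ)/def2-SVP to B3LYP-D3(BJ)/6-31G(d)//B3LYP-D3(BJ)/def2-SVP, in electronic energy in the gas phase, moves the barrier, counted from the separated molecules, by 1.0 kcal/mol: the two values count as about the same. The third comes out this way: going from B3LYP-D3(BJ)/def2-SVP to PBE0-D3(BJ)/def2-SVP//B3LYP-D3(BJ)/def2-SVP, in electronic energy in the gas phase, lowers the barrier, counted from the separated molecules, by 3.9 kcal/mol. With the other basis set, going from B3LYP-D3(BJ)/def2-SVP to M06-2X/def2-TZVP//B3LYP-D3(BJ)/def2-SVP, in electronic energy in the gas phase, raises the barrier, counted from the separated molecules, by 2.1 kcal/mol. And for the final single point, going from B3LYP-D3(BJ)/def2-SVP to ωB97M-V/def2-TZVP//B3LYP-D3(BJ)/def2-SVP, in electronic energy in the gas phase, moves the barrier, counted from the separated molecules, by 0.6 kcal/mol: the two values count as about the same.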